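`O=c1o[cH:8][cH:4][cH:3][cH:7]1.[CH:1]#[CH:2]>>O=C1O[C@H:8]2[CH:4]=[CH:3][C@@H:7]1[CH:1]=[CH:2]2`

`O=c1o[cH:8][cH:4][cH:3][cH:7]1.c1csc([C:1]#[CH:2])c1>>O=C1O[C@@H:8]2[CH:4]=[CH:3][C@H:7]1[C:1](c1cccs1)=[CH:2]2`

One class holds both reactions shown: taken from left to right as drawn, either one is a Diels-Alder reaction of a 2-pyrone with an alkyne.

One group separates the two reactions: C1 carries a hydrogen in the hydrogen member and a 2-thienyl group in the 2-thienyl member. On the left-hand side of each reaction stand two molecules, the pyrone and the alkyne. The pyrone is a six-membered ring of the ring oxygen, the carbonyl carbon, C7, C3, C4 and C8, with C8 bonded to the ring oxygen and C7 to the carbonyl carbon. The alkyne has its triple bond between C1 and C2, and C2 carries a hydrogen. On the right-hand side of each reaction stands one molecule, a bridged bicycle with C7 and C8 as bridgeheads. Three bridges of two atoms each link them: the carbonyl carbon with the ring oxygen, C3 with C4, and C1 with C2. In both members two bonds form, C7-C1 and C8-C2, and no bond between two atoms is lost. C3-C4 rises to a double bond, C7-C3 and C4-C8 drop to single bonds, and C1-C2 is a double bond on the right-hand side. The changed group stands on C1 on both sides, directly on an atom whose bonds change.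

Structures are not part of the comparison: reactants and products are those optimised at B3LYP-D3(BJ)/def2-SVP for both levels; lower means further towards the negative; at 1.0 kcal/mol or less apart, two reaction energies are too close to call; neither the kind of energy nor the medium changes: each number is an electronic reaction energy in the gas phase; either member's reaction energy is a difference between the separate, relaxed molecules of the two sides: right-hand side less left-hand side. At B3LYP/def2-SVP the reaction energy of the hydrogen member is -31.5 kcal/mol and that of the 2-thienyl member -28.6 kcal/mol; the two differ by 2.9 kcal/mol, with the hydrogen member the lower. The hydrogen member has a reaction energy of -37.4 kcal/mol at B3LYP-D3(BJ)/def2-SVP, the 2-thienyl member one of -37.4 kcal/mol: to the tenth the two values agree, too close to call. Run the 2-thienyl member's reaction forwards and the hydrogen member's backwards, on paper: the energy of that exchange is the 2-thienyl member's reaction energy less the hydrogen member's. On going from B3LYP/def2-SVP to B3LYP-D3(BJ)/def2-SVP the reaction energy of the hydrogen member shifts by -5.9 kcal/mol, the one of the 2-thienyl member by -8.8 kcal/mol; the difference reads +2.9 kcal/mol at B3LYP/def2-SVP and 0.0 kcal/mol at B3LYP-D3(BJ)/def2-SVP and so changes by 2.9 kcal/mol. In this class, where 533 pairs of 315 reactions are counted, a pair's difference changes by a median of 1.1 kcal/mol, against 8.9 kcal/mol for a reaction energy alone, both as sizes; in eight pairs out of ten the change is 2.3 kcal/mol or less; of 419 pairs with a lower member at B3LYP/def2-SVP, that member is still the lower at B3LYP-D3(BJ)/def2-SVP in 364, the other one in 4, and the call is too close in 51; this pair is part of that count. In the case of one more pair from this class, the difference at B3LYP/def2-SVP serves as the estimate at B3LYP-D3(BJ)/def2-SVP, to within 2.3 kcal/mol eight times out of ten; the lower member stays the lower in 364 of 419 pairs that can be ranked; for a single reaction energy the median shift is 8.9 kcal/mol, two times the difference's 1.1 kcal/mol or more; agreement between the two settings is counted; the accuracy of either level is a separate matter. This pair: a change of 2.9 kcal/mol in the difference, outside the 2.3 kcal/mol that covers eight pairs in ten; the hydrogen member lies lower at B3LYP/def2-SVP, while at B3LYP-D3(BJ)/def2-SVP no lower member can be named.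

How often such an estimate holds was counted on some computed cases of the class; for further cases it may hold less often.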